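`CC(C)(C)[C-:5]([N+:2]#[C:8]C)[C:7](C)=[O:9]>>CC(C)(C)[c:5]1[n:2][c:8](C)[o:9][c:7]1C`

`C[C:8]#[N+:2][C-:5](C)[C:7](C)=[O:9]>>C[c:8]1[n:2][c:5](C)[c:7](C)[o:9]1`

As drawn, from left to right, either reaction is a ring closure of a C-acyl nitrile ylide to an oxazole.

The single change between the two structures stands on C5: the tert-butyl member carries a tert-butyl group there, the methyl member a methyl group. Each reactant is an open chain in which C5, with a formal negative charge, is bonded to N2, with a formal positive charge, and N2 is joined to C8 by a triple bond. C8 bears a methyl group. C5 also bears an acetyl group, whose carbonyl carbon is C7 and whose oxygen is O9. In both members, ring closure joins O9 to C8: C8-O9 forms, and no bond breaks. In the same step, C7-O9 drops to a single bond, C5-C7 rises to a double bond, and C8-N2 goes from a triple bond to a double bond. The changed group sits on neither end of the new bond: its atom C5 is joined to C8 through N2 and to O9 through C7, and it becomes a ring atom. Each product is an oxazole, a five-membered ring with one oxygen and one nitrogen and no formal charges. In both products, C7 and C8 carry methyl groups, and C5 keeps the group of its member.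

The barriers are given in electronic energy, in the gas phase; either member's barrier starts from the reactant at its lowest located minimum; two barriers that lie 1.0 kcal/mol or less apart count as too close to call; each structure is the one optimised at B3LYP-D3(BJ)/def2-SVP, whatever the level of its energy. The tert-butyl member comes to a barrier of 6.5 kcal/mol at B3LYP/def2-SVP, the methyl member to one of 2.6 kcal/mol; the methyl member's is the lower by 3.9 kcal/mol. At B3LYP-D3(BJ)/def2-SVP, the tert-butyl member has a barrier of 6.3 kcal/mol and the methyl member one of 2.1 kcal/mol; the gap is 4.2 kcal/mol, and the lower barrier is the methyl member's. Going from B3LYP/def2-SVP to B3LYP-D3(BJ)/def2-SVP, the barrier of the tert-butyl member moves by -0.2 kcal/mol, that of the methyl member by -0.5 kcal/mol: the gap (the methyl member's barrier less the tert-butyl member's) goes from -3.9 kcal/mol to -4.2 kcal/mol and so moves by 0.3 kcal/mol. Among 39 counted pairs that 40 reactions of the class form, by size, the median move is 0.5 kcal/mol for a barrier and 0.2 kcal/mol for a gap, and eight gaps of ten move by 0.4 kcal/mol or less; of the 16 pairs whose gap is called at B3LYP/def2-SVP, the order at B3LYP-D3(BJ)/def2-SVP is the same in 16, the reverse in none and too close to call in none; this pair is one of those counted. Where a further pair of the class comes in, the estimate of the gap at B3LYP-D3(BJ)/def2-SVP is the gap at B3LYP/def2-SVP, to within 0.4 kcal/mol in eight cases of ten; the barriers themselves move at least twice as far: 0.5 kcal/mol in the median against 0.2 kcal/mol; how true either level is lies outside these numbers. This pair's gap moves by 0.3 kcal/mol, within the allowance of 0.4 kcal/mol; the order of the two holds, with the methyl member the lower at B3LYP/def2-SVP as at B3LYP-D3(BJ)/def2-SVP.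

How often such an estimate holds was counted on some computed cases of the class; for further cases it may hold less often.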